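I read the structures before anything else. The azide is `C=C[N:6]=[N+:2]=[N-:8]`. A vinyl group sits on N6, N2 stands in the middle of the chain, and N8 is the bare terminal nitrogen. The alkene is `CCC/[CH:3]=[CH:9]/C`. C3 carries a propyl chain, C9 carries a methyl group, and a hydrogen sits on each of the two carbons. The alkene carbons differ in the chain they carry. The azide ends differ too: one bears the vinyl group, the other bears nothing.

The ends of the azide can meet the carbons in two ways. I write down each. Path 1 is `C=C[N:6]=[N+:2]=[N-:8].CCC/[CH:3]=[CH:9]/C>>C=C[N:6]1[N:2]=[N:8][C@@H:3](CCC)[C@@H:9]1C`. Here N6-C9 forms and N8-C3 forms. The vinyl-bearing nitrogen ends up bonded to the methyl-bearing carbon, and the propyl-bearing carbon ends up bonded to N8. Path 2 is `C=C[N:6]=[N+:2]=[N-:8].CCC/[CH:3]=[CH:9]/C>>C=C[N:6]1[N:2]=[N:8][C@@H:9](C)[C@@H:3]1CCC`. Here N6-C3 forms and N8-C9 forms. Now the vinyl-bearing nitrogen is bonded to the propyl-bearing carbon, and the methyl-bearing carbon is bonded to N8. In both products N6, N2, N8, C3 and C9 make up a ring of five atoms. On either path N6-N2 drops to a single bond, and C3-C9 drops to a single bond.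

Three things stay open for me. How far have the new bonds come at each transition state? How high is each barrier? Does the swap of methyl and propyl separate the two paths at all?

I take them in turn. How far a bond has changed needs a definition, and I fix it now. By bond order is meant the Wiberg bond order in the IAO basis, at B3LYP-D3(BJ)/def2-SVP.

I begin with path 1. Its reacting atoms form a ring of five atoms at the transition state. The optimised structure has lengths of 2.20 Å for N6-C9 and 2.13 Å for N8-C3 at the transition state of path 1. On progress, N6-C9 stands at 30% of its change in bond order, and N8-C3 stands at 37% of its change in bond order.

Now path 2, with its own pairing of atoms. Again the reacting atoms form a ring of five atoms. The computed structure has lengths of 2.20 Å for N6-C3 and 2.13 Å for N8-C9 at the transition state of path 2. Here N6-C3 stands at 31% of its change in bond order, and N8-C9 stands at 37% of its change in bond order.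

Where do these transition states stand along their paths? The transition state is early in both paths.

Energies come next, and I name their terms once. The setting, unless another is named: electronic energy, ωB97M-V/def2-TZVP//B3LYP-D3(BJ)/def2-SVP, the gas phase, with a barrier measured from the separated molecules. Both paths start from the same two molecules. How high is each barrier? The barrier in electronic energy above the separated molecules at ωB97M-V/def2-TZVP//B3LYP-D3(BJ)/def2-SVP in the gas phase on path 1, 20.5 kcal/mol, and that on path 2, 20.5 kcal/mol, are about the same. How far apart are they? The barrier in electronic energy above the separated molecules at ωB97M-V/def2-TZVP//B3LYP-D3(BJ)/def2-SVP in the gas phase of path 2 and that of path 1 lie 0.0 kcal/mol apart, which counts as about the same. Can I name one path over the other? Path 2 and path 1 lie too close to name a winner.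

Now the products. The reaction energy in electronic energy between the separate, relaxed molecules of the two sides at ωB97M-V/def2-TZVP//B3LYP-D3(BJ)/def2-SVP in the gas phase on path 1, -34.4 kcal/mol, and that on path 2, -34.9 kcal/mol, are about the same.

Last, I look at the barriers from the geometry calculation itself. The barrier in electronic energy above the separated molecules at B3LYP-D3(BJ)/def2-SVP in the gas phase on path 1, 13.9 kcal/mol, and that on path 2, 13.9 kcal/mol, are about the same.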